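In `Fc1cccc(/[CH:6]=[CH:4]/[O:3][CH2:8][C:1]#[CH:7])c1>>Fc1cccc([C@@H:6]([CH:7]=[C:1]=[CH2:8])[CH:4]=[O:3])c1`, a phenyl ring with a fluorine meta to its point of attachment sits on C6, one end of the C6-C4 double bond, and O3 sits on the other end, C4. As drawn, from left to right, this step is a propargyl Claisen-type [3,3]-sigmatropic rearrangement to an allene. The molecule on the left is an aryl enol ether, drawn trans across C6-C4, with one hydrogen on each of these two carbons. O3 links C4 to the methylene carbon C8, and C8 is bonded to C1, the inner carbon of a terminal alkyne whose outer carbon, C7, carries one hydrogen. The molecule on the right is an aldehyde: C4 is its carbonyl carbon, with O3 doubly bonded to it and one hydrogen on it. Beside C4 stands C6, a stereocentre drawn with one configuration, which bears the fluorinated ring, a hydrogen and C7. The allene runs from C7 through C1 to C8, which is a terminal methylene group. C6-C7 forms and O3-C8 breaks. C4-O3 rises to a double bond, and C8-C1 rises to a double bond. C6-C4 drops to a single bond. C1-C7 is triple on the left and double on the right. At the transition state the reacting atoms form a ring of six atoms. One set of geometries, optimised at B3LYP-D3(BJ)/def2-SVP, serves both levels; the energies are electronic, in the gas phase; each reaction energy is taken between the reactant and the product, each at its lowest located minimum. For this step the calculation gives a reaction energy of -17.8 kcal/mol at B3LYP/def2-SVP and of -19.9 kcal/mol at B3LYP-D3(BJ)/def2-SVP, a shift of -2.1 kcal/mol. For this class (197 counted steps), the same change of level shifts the reaction energy by -1.7 kcal/mol in the median, by -3.2 kcal/mol to -0.1 kcal/mol in eight of ten; this step, one of those counted, lies inside that span. For a further step of this class, the reaction energy at B3LYP-D3(BJ)/def2-SVP is estimated as the one at B3LYP/def2-SVP less 1.7 kcal/mol, give or take 1.6 kcal/mol, that span's farthest reach from its median; that margin is on the change of level alone. Applied to this step, the rule turns -17.8 kcal/mol into -19.5 kcal/mol (less 1.7 kcal/mol); the calculation at B3LYP-D3(BJ)/def2-SVP has -19.9 kcal/mol; 0.4 kcal/mol apart, inside the margin.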